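Start with the two molecules on the board, before any number. The diene is `Cl[C:4]([CH:6]=[CH2:3])=[CH2:2]`. Chlorine sits on C4, one of its two inner carbons, and C6 is the other inner carbon, carrying a hydrogen. The two ends are methylene carbons: C2 is joined to C4, and C3 is joined to C6. The partner is `C[CH:7]=[S:1]`, with a methyl group on C7 and a double bond from C7 to S1.

Which end of the diene meets which end of the partner? That is the fork. One way is drawn in `Cl[C:4]([CH:6]=[CH2:3])=[CH2:2].C[CH:7]=[S:1]>>C[C@@H:7]1[CH2:2][C:4](Cl)=[CH:6][CH2:3][S:1]1`: C2-C7 forms and C3-S1 forms, putting sulfur on the end opposite the chlorine-bearing carbon. The other way is drawn in `Cl[C:4]([CH:6]=[CH2:3])=[CH2:2].C[CH:7]=[S:1]>>C[C@@H:7]1[CH2:3][CH:6]=[C:4](Cl)[CH2:2][S:1]1`: C3-C7 forms and C2-S1 forms, putting sulfur on the end next to that carbon. Either way, a ring of six atoms closes, with a new double bond between C4 and C6, while C2-C4, C3-C6 and C7-S1 drop from double to single bonds. Each way also goes by two names, endo and exo, with the methyl group as the reference. That makes four paths from the same two molecules.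

What is open? How long are the new bonds at each transition state? How high is each barrier? Can the calculation separate the paths?

Before any energy, here is the convention: energies are given in electronic energy at ωB97M-V/def2-TZVP//B3LYP-D3(BJ)/def2-SVP in the gas phase and a barrier is counted from the separated molecules, unless something else is named.

Take sulfur opposite the chlorine, under the exo name. The optimised structure has lengths of 2.29 Å for C2-C7 and 2.56 Å for C3-S1 at the transition state of the exo sulfur opposite inner substituent path. How high is that point? This path has a 10.9 kcal/mol barrier in electronic energy above the separated molecules at ωB97M-V/def2-TZVP//B3LYP-D3(BJ)/def2-SVP in the gas phase on the exo sulfur opposite inner substituent path.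

Now swap the ends and take the endo name. The calculation finds lengths of 2.27 Å for C3-C7 and 2.56 Å for C2-S1 at the transition state of the endo sulfur near inner substituent path. Here you meet an 11.5 kcal/mol barrier in electronic energy above the separated molecules at ωB97M-V/def2-TZVP//B3LYP-D3(BJ)/def2-SVP in the gas phase on the endo sulfur near inner substituent path.

Keep those ends and change the name to exo. This saddle point has lengths of 2.32 Å for C3-C7 and 2.48 Å for C2-S1 at the transition state of the exo sulfur near inner substituent path. Its energy comes out as an 11.9 kcal/mol barrier in electronic energy above the separated molecules at ωB97M-V/def2-TZVP//B3LYP-D3(BJ)/def2-SVP in the gas phase on the exo sulfur near inner substituent path.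

One path remains, with sulfur opposite the chlorine under the endo name. Its computed structure has lengths of 2.25 Å for C2-C7 and 2.63 Å for C3-S1 at the transition state of the endo sulfur opposite inner substituent path. For this path you read a 10.2 kcal/mol barrier in electronic energy above the separated molecules at ωB97M-V/def2-TZVP//B3LYP-D3(BJ)/def2-SVP in the gas phase on the endo sulfur opposite inner substituent path.

Now set them side by side. Across the four paths you have a range of 1.7 kcal/mol between the lowest and the highest value of the barrier in electronic energy above the separated molecules at ωB97M-V/def2-TZVP//B3LYP-D3(BJ)/def2-SVP in the gas phase in the series. Look at the pair with sulfur opposite the chlorine: the barrier in electronic energy above the separated molecules at ωB97M-V/def2-TZVP//B3LYP-D3(BJ)/def2-SVP in the gas phase of the exo sulfur opposite inner substituent path and that of the endo sulfur opposite inner substituent path lie 0.7 kcal/mol apart, which counts as about the same. What is the verdict on that pair? The endo sulfur opposite inner substituent path and the exo sulfur opposite inner substituent path lie too close to name a winner. How do the paths with sulfur next to the chlorine-bearing carbon compare with the endo path of that pair? The barrier in electronic energy above the separated molecules at ωB97M-V/def2-TZVP//B3LYP-D3(BJ)/def2-SVP in the gas phase on the endo sulfur opposite inner substituent path, 10.2 kcal/mol, is lower than that on the endo sulfur near inner substituent path, 11.5 kcal/mol. For the exo name, the barrier in electronic energy above the separated molecules at ωB97M-V/def2-TZVP//B3LYP-D3(BJ)/def2-SVP in the gas phase on the exo sulfur near inner substituent path, 11.9 kcal/mol, is higher than that on the endo sulfur opposite inner substituent path, 10.2 kcal/mol.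

What do the saddle points themselves look like? You need one convention here: the charges are IAO charges and the bond orders are of Wiberg's kind, in the IAO basis, at B3LYP-D3(BJ)/def2-SVP. Where on the path do they sit? The transition state is early in all four paths. And the new bonds within each path? At the transition state of the exo sulfur opposite inner substituent path, C2-C7 and C3-S1 are about equally far along. Likewise, C3-C7 and C2-S1 are about equally far along at the transition state of the endo sulfur near inner substituent path. The third case reads alike: at the transition state of the exo sulfur near inner substituent path, C2-S1 and C3-C7 are about equally far along.

Now look at sulfur itself on the four paths. The saddle points show a charge of -0.07 e on S1 at the transition state of the exo sulfur opposite inner substituent path and a charge of -0.08 e on S1 at the transition state of the endo sulfur near inner substituent path. The other two show a charge of -0.04 e on S1 at the transition state of the exo sulfur near inner substituent path and a charge of -0.10 e on S1 at the transition state of the endo sulfur opposite inner substituent path.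

And the products, with their two placements of chlorine? In rising order of the reaction energy in electronic energy between the separate, relaxed molecules of the two sides at ωB97M-V/def2-TZVP//B3LYP-D3(BJ)/def2-SVP in the gas phase: the endo sulfur opposite inner substituent path, -44.6 kcal/mol, and the exo sulfur opposite inner substituent path, -44.6 kcal/mol, and the exo sulfur near inner substituent path, -44.4 kcal/mol, and the endo sulfur near inner substituent path, -44.3 kcal/mol, about the same.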